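Let us put on the board what the forecaster could see: the structures, the bonds that change, the level and the medium. What it could not see is any number of the calculation, so we keep those off the board for a while and start from the drawing.

Here is the step as drawn: `CC[CH:5]=[N+:1]=[N-:9].C[C:7](C(=O)C(F)(F)F)=[CH2:6]>>CC[C@@H:5]1[N:1]=[N:9][CH2:6][C@:7]1(C)C(=O)C(F)(F)F`. As drawn, from left to right, this step is a 1,3-dipolar cycloaddition of a diazo compound to an alkene. Partner A is `CC[CH:5]=[N+:1]=[N-:9]`, which bears N1, C5 and N9, and partner B is `[CH2:6]=[C:7](C)C(=O)C(F)(F)F`, which bears C6 and C7.

Let us read the drawing slowly. C5 carries the ethyl group and one hydrogen, and the chain runs from C5 through N1 to N9. C7 carries a methyl group and the trifluoroacetyl group, and C6 is a methylene end. Two bonds form, C5-C7 and N9-C6, and a five-membered ring closes. C5-N1 drops to a single bond, and so does C7-C6. In the product, N1 and N9 are joined by a double bond and C7 is a quaternary carbon.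

Now the forecaster's line of thought. The forecaster pictured C5 as the nucleophilic end of partner A and N9 as its electrophilic end. It reasoned that C6 would be the more electrophilic carbon of partner B. The forecaster concluded that joining C5 to C7 would waste the best pairing of donor and acceptor. It also expected the ethyl group on C5 to get in the way of the two substituents on C7. The barrier should therefore exceed that of a well matched addition. For the forming bonds, the forecaster argued that C5 would be the strongest nucleophile present, so C5-C7 should be the shorter of the two and N9-C6 should be considerably longer. The forecaster assumed a strongly exothermic reaction, so the transition state should come early, with both forming bonds still long.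

Now we let the calculation speak. The path has a single stage. The saddle point on that path carries a single imaginary frequency of 377i cm-1. What does this mode do to the two new contacts? Of the stretching of the two forming bonds in the imaginary mode, C5-C7 makes up 45%.

How far apart are the atoms of each new contact at the saddle point? The calculation places C5-C7 at 2.33 Å at the transition state. The forecast of 2.22 Å for C5-C7 came out 0.11 Å too short, which counts as a hit. For scale, we write next to it C5-C7 at 1.58 Å at the product end of the path.

We move across the ring to the contact between nitrogen and carbon. The optimised structure has N9-C6 at 2.05 Å at the transition state. The forecast of 2.48 Å for N9-C6 came out 0.43 Å too long. Beside it goes N9-C6 at 1.48 Å at the product end of the path.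

Distances are one way to look at this, and electrons are another, so we need a convention. Here, by bond order is meant the Wiberg bond order in the IAO basis, by charge the IAO charge, at B3LYP-D3(BJ)/def2-SVP. The two new contacts show C5-C7 with a bond order of 0.29 at the transition state and N9-C6 with a bond order of 0.44. Among the bonds that were present from the start we find C5-N1 with a bond order of 1.31, C7-C6 with a bond order of 1.42 and N1-N9 with a bond order of 2.21.

How far have the new bonds come? C5-C7 has made 31% of its change in bond order, and N9-C6 has made 43% of its change in bond order. The two forming bonds have made 37% of their change in bond order on average. We also note a synchronicity of 0.84 at the transition state. The blind forecast that the transition state would be early holds: this is an early transition state.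

The frontier orbitals of the partners come next. The gap from the HOMO of partner A to the LUMO of partner B at B3LYP-D3(BJ)/def2-SVP, 3.3 eV, is smaller than the gap from the HOMO of partner B to the LUMO of partner A at B3LYP-D3(BJ)/def2-SVP, 6.6 eV.

Energies are all that remain on our list, and they need their own convention. Here, unless something else is named, an energy here is an electronic energy with zero-point energy at ωB97M-V/def2-TZVP on geometries from B3LYP-D3(BJ)/def2-SVP in the gas phase and a barrier is counted from the complex of the two partners. What does each partner pay to reach its shape at the saddle point? The electronic distortion energy of partner A at B3LYP-D3(BJ)/def2-SVP in the gas phase, 20.2 kcal/mol, is larger than that of partner B, 9.2 kcal/mol. What comes back once the two meet? Against those costs stands an electronic interaction energy of -25.0 kcal/mol between the two distorted partners at the transition state at B3LYP-D3(BJ)/def2-SVP in the gas phase. The 20.2 kcal/mol of electronic energy to distort partner A, the 9.2 kcal/mol of electronic energy to distort partner B and the electronic interaction energy of -25.0 kcal/mol between them add up to the barrier of 4.4 kcal/mol in electronic energy above the separated molecules at B3LYP-D3(BJ)/def2-SVP in the gas phase.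

Two energies of the whole step are left to write down. Between its two ends the path has a -26.0 kcal/mol reaction energy between the minima at the two ends of the path, in electronic energy with zero-point energy at ωB97M-V/def2-TZVP//B3LYP-D3(BJ)/def2-SVP in the gas phase. Last comes the climb, and the calculation gives a barrier of 15.6 kcal/mol above the complex of the two partners, in electronic energy with zero-point energy at ωB97M-V/def2-TZVP//B3LYP-D3(BJ)/def2-SVP in the gas phase. The blind forecast of 15.5 kcal/mol for the barrier in electronic energy with zero-point energy above the complex of the two partners at ωB97M-V/def2-TZVP//B3LYP-D3(BJ)/def2-SVP in the gas phase came out 0.1 kcal/mol too low, which counts as a hit.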